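`C[C:4](C)=[O+:1][O-:9].N#CCC[SH:5]`

Let us start with what has to happen on the board. C4-S5 forms, O9-H5 forms, and S5-H5 breaks. Written out in full, the reaction is `C[C:4](C)=[O+:1][O-:9].N#CCC[SH:5]>>C[C:4](C)([O:1][OH:9])[S:5]CCC#N`. As drawn, from left to right, this step is an addition of the S-H bond of a single thiol molecule across a carbonyl oxide, computed in the gas phase.

Take the left-hand partner, `C[C:4](C)=[O+:1][O-:9]`. C4 carries two methyl groups and a double bond to O1. O1 carries the positive formal charge and a single bond to O9, and O9 carries the negative formal charge. The other partner is `N#CCC[SH:5]`. Here S5 holds H5 on one side and, on the other, a chain of two methylene groups that ends in the cyano group.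

On the right of the arrow stands `C[C:4](C)([O:1][OH:9])[S:5]CCC#N`. We read it outward from C4: the two methyl groups are still there, O1 is still there, and S5 is now bonded to C4. O9 is bonded to O1 and now holds the former H5. Both formal charges are gone from the drawing. C4-O1 drops to a single bond.

The drawing gives us the atoms that change partners. For heights and timing we turn to the calculation, and we fix our terms now. Energies are given in electronic energy at B3LYP-D3(BJ)/def2-SVP in the gas phase and a barrier is counted from the complex of the two partners, unless something else is named. The bond orders are of Wiberg's kind, in the IAO basis. The path has a single stage.

Where does the transition state lie? 29% of the stretch of the path in which the bonds change lies before the transition state. We look there at C4, S5, O9 and H5: at 29% of the stretch of the path in which the bonds change, the electronic energy at B3LYP-D3(BJ)/def2-SVP in the gas phase is 4.0 kcal/mol above the complex of the two partners, with C4-S5 at 2.69 Å (bond order 0.24), O9-H5 at 1.46 Å (0.27), S5-H5 at 1.49 Å (0.69). For the climb to this saddle point, the calculation gives a 4.0 kcal/mol barrier at B3LYP-D3(BJ)/def2-SVP in the gas phase, in electronic energy, above the complex of the two partners. Beside it stands a 6.3 kcal/mol barrier at ωB97M-V/def2-TZVP//B3LYP-D3(BJ)/def2-SVP in the gas phase, in electronic energy, above the complex of the two partners.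

How far have the forming and breaking bonds come at that saddle point? Early or late is judged here by the bond orders: on average the three forming and breaking bonds have come 26% of their way at the transition state (early under 40%, late over 60%), which makes it early; the place on the way, in per cent of the stretch, is a second measure. Which of O9-H5 and S5-H5 stands further along there? At the transition state, O9-H5 and S5-H5 are about equally far along. Do these two bonds change together or one after the other? Along the path O9-H5 and S5-H5 change together. Where does each of C4-S5, O9-H5 and S5-H5 reach its midpoint? C4-S5 is half changed at 40% of the stretch of the path in which the bonds change, O9-H5 is half changed at 35% of that stretch, and S5-H5 is half changed at 35% of that stretch.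

Next on the board stand C4-S5, O9-H5 and S5-H5 once more: at 97% of the stretch of the path in which the bonds change, the electronic energy at B3LYP-D3(BJ)/def2-SVP in the gas phase is 23.0 kcal/mol below the complex of the two partners, with C4-S5 at 2.01 Å (bond order 0.86), O9-H5 at 0.99 Å (0.78), S5-H5 at 2.19 Å (0.10). From the point at 97% of that stretch the energy has 4.4 kcal/mol yet to fall to the minimum at the product end of the path. The step as drawn has a reaction energy of -27.4 kcal/mol at B3LYP-D3(BJ)/def2-SVP in the gas phase, in electronic energy, between the minima at the two ends of the path.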